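Look at `CO[C:3]1=[CH:5][C@@H:6](C)[O:8][C:4](=O)[CH2:9]1>>CO[C:3](/[CH:5]=[CH:6]/C)=[CH2:9].O=[C:4]=[O:8]`: two bonds have to break, C9-C4 and C6-O8, and no new bond has to form between atoms that start apart. C9-C3 rises to a double bond, C5-C6 rises to a double bond, O8-C4 rises to a double bond and C3-C5 drops to a single bond. As a synthetic chemist, I start by counting round the ring of `CO[C:3]1=[CH:5][C@@H:6](C)[O:8][C:4](=O)[CH2:9]1`, which has six atoms: C3, C5, C6, O8, C4 and C9. The methoxy group stays on C3 and the methyl group stays on C6. Cutting the ring in those two places frees C4 with both its oxygens as `O=C=O`. The chain of C9, C3, C5 and C6 remains as the diene `C=C(/C=C/C)OC`.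

The step drawn here, read from left to right, is a retro-hetero-Diels-Alder loss of carbon dioxide from a 3,6-dihydro-2-pyranone to a diene.

The saddle point and the minima on both sides were optimised at B3LYP-D3(BJ)/def2-SVP, and every other level used here is a single point on those geometries. How high is the barrier at each level? How far does that number differ from level to level, and what separates the two sides of the reaction in energy?

For the energies, what follows is electronic energy at B3LYP-D3(BJ)/def2-SVP in the gas phase wherever nothing else is named, with each barrier counted from the reactant at its lowest located minimum. The calculation gives a 29.4 kcal/mol barrier in electronic energy above the reactant at its lowest located minimum at B3LYP-D3(BJ)/def2-SVP in the gas phase.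

Four further levels remain, taken one at a time. The first of these gives a 29.3 kcal/mol barrier in electronic energy above the reactant at its lowest located minimum at B3LYP/6-31G(d)//B3LYP-D3(BJ)/def2-SVP in the gas phase. The second gives a 31.2 kcal/mol barrier in electronic energy above the reactant at its lowest located minimum at PBE0-D3(BJ)/def2-TZVP//B3LYP-D3(BJ)/def2-SVP in the gas phase. The third gives a 31.7 kcal/mol barrier in electronic energy above the reactant at its lowest located minimum at ωB97X-D/6-311+G(d,p)//B3LYP-D3(BJ)/def2-SVP in the gas phase. The fourth gives a 32.9 kcal/mol barrier in electronic energy above the reactant at its lowest located minimum at ωB97X-D/def2-TZVP//B3LYP-D3(BJ)/def2-SVP in the gas phase.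

Now the balance between the ring on one side and the diene with carbon dioxide on the other. The computed starting value is a reaction energy of 2.9 kcal/mol in electronic energy between the separate, relaxed molecules of the two sides at B3LYP-D3(BJ)/def2-SVP in the gas phase. The first two single points give a reaction energy of -0.8 kcal/mol in electronic energy between the separate, relaxed molecules of the two sides at B3LYP/6-31G(d)//B3LYP-D3(BJ)/def2-SVP in the gas phase and a reaction energy of 5.0 kcal/mol in electronic energy between the separate, relaxed molecules of the two sides at PBE0-D3(BJ)/def2-TZVP//B3LYP-D3(BJ)/def2-SVP in the gas phase. The other two give a reaction energy of 1.6 kcal/mol in electronic energy between the separate, relaxed molecules of the two sides at ωB97X-D/6-311+G(d,p)//B3LYP-D3(BJ)/def2-SVP in the gas phase and a reaction energy of 0.8 kcal/mol in electronic energy between the separate, relaxed molecules of the two sides at ωB97X-D/def2-TZVP//B3LYP-D3(BJ)/def2-SVP in the gas phase.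

That leaves the barrier at each single point, set against the barrier at the level of the geometry, in the same order. To begin, in electronic energy in the gas phase, the change from B3LYP-D3(BJ)/def2-SVP to B3LYP/6-31G(d)//B3LYP-D3(BJ)/def2-SVP moves the barrier, counted from the reactant at its lowest located minimum, by 0.1 kcal/mol, which counts as about the same. Next, in electronic energy in the gas phase, the change from B3LYP-D3(BJ)/def2-SVP to PBE0-D3(BJ)/def2-TZVP//B3LYP-D3(BJ)/def2-SVP raises the barrier, counted from the reactant at its lowest located minimum, by 1.8 kcal/mol. For the third single point, in electronic energy in the gas phase, the change from B3LYP-D3(BJ)/def2-SVP to ωB97X-D/6-311+G(d,p)//B3LYP-D3(BJ)/def2-SVP raises the barrier, counted from the reactant at its lowest located minimum, by 2.3 kcal/mol. And for the fourth, in electronic energy in the gas phase, the change from B3LYP-D3(BJ)/def2-SVP to ωB97X-D/def2-TZVP//B3LYP-D3(BJ)/def2-SVP raises the barrier, counted from the reactant at its lowest located minimum, by 3.4 kcal/mol.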